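How much does the kind of calculation matter for the barrier of this step, and what do I allow for on a next step like it?

Let us begin with the groups on the reacting atoms in `C[C:1](C)=[N+:3](C1CC1)[BH3-:6]>>C[CH:1](C)[N:3](C1CC1)[BH2:6]`. C1 carries two methyl groups and is doubly bonded to N3. N3 bears a formal plus charge, a cyclopropyl ring and the boron atom B6. B6 bears a formal minus charge and three hydrogens, one of them the named H6.

The step drawn here, read from left to right, is a hydride shift from boron to carbon in the Lewis adduct of a borane and an imine. The step starts from the Lewis adduct of the borane and the imine, and the B-N bond stays; the saddle point and the path are computed here for that adduct alone, in the gas phase.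

Now for the bonds. B6-H6 breaks, H6-C1 forms, and C1-N3 drops to a single bond. In the product, C1 bears the former H6 and is the central carbon of an isopropyl group on N3, B6 bears two hydrogens, and neither N3 nor B6 carries a formal charge.

Geometries from B3LYP-D3(BJ)/def2-SVP; on them electronic energies in the gas phase, barriers from the reactant at its lowest located minimum. At B3LYP/def2-SVP this step's barrier is 24.8 kcal/mol, at B3LYP-D3(BJ)/def2-SVP 25.4 kcal/mol: a move by +0.6 kcal/mol. Computed alike, 108 steps of its class show a median move of 0.0 kcal/mol; eight of ten moves range from -0.5 kcal/mol to +0.6 kcal/mol: this step lies at the upper edge of that span. The class's median move is small, 0.0 kcal/mol, so it is the allowance that counts; take the barrier at B3LYP/def2-SVP of a next step computed alike and add the median of its class; the barrier at B3LYP-D3(BJ)/def2-SVP should lie within 0.6 kcal/mol of that: it held in eight of ten or more of these steps. Taken as it is, this step's barrier at B3LYP/def2-SVP misses the one at B3LYP-D3(BJ)/def2-SVP by 0.6 kcal/mol; with the median added the sum reads 24.8 kcal/mol and misses by 0.6 kcal/mol: within the allowance. The 108 steps counted include this step.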